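`COC(=O)C[N+:3](=[CH2:1])[O-:5].FC(F)C[C:8]#[CH:4]>>COC(=O)C[N:3]1[CH2:1][CH:4]=[C:8](CC(F)F)[O:5]1`

`CC[N+:3](=[CH2:1])[O-:5].FC(F)C[C:8]#[CH:4]>>CC[N:3]1[CH2:1][CH:4]=[C:8](CC(F)F)[O:5]1`

The pair shown is made of two reactions of a single class: each time, from left to right as drawn, a 1,3-dipolar cycloaddition of a nitrone to an alkyne.

The single change between the two reactions is the group on N3: a (methoxycarbonyl)methyl group in the (methoxycarbonyl)methyl member, an ethyl group in the ethyl member. The left-hand side of each reaction holds two separate molecules. One is the nitrone, in which N3 bears a formal positive charge and O5 a formal negative charge, with N3 double-bonded to the methylene carbon C1 and single-bonded to O5. The other is the alkyne, the same in both members, with a triple bond between the terminal carbon C4 and C8, and a difluoroethyl chain on C8. The right-hand side of each reaction holds one molecule with no formal charges: a five-membered ring of N3, C1, C4, C8 and O5. Two bonds are new, C1-C4 and O5-C8. C1-N3 drops to a single bond, and C4-C8 drops to a double bond. No link between two atoms is gone. On both sides of each reaction the changed group sits directly on N3, an atom whose bond to C1 changes. N3 is also bonded to C1 and O5, the atoms that carry the new bonds. In the (methoxycarbonyl)methyl member, the ester group stands on the methylene carbon attached to N3.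

Which member has the lower, that is the more negative, reaction energy is said only for differences above 1.0 kcal/mol; in the solvent model no structure is relaxed again: reactants and products stand as optimised in the gas phase; what is compared throughout is the electronic reaction energy at B3LYP-D3(BJ)/def2-SVP; both reaction energies are defined alike: the difference between the separate, relaxed molecules of the two sides, with the left-hand side subtracted.

In the gas phase, -57.3 kcal/mol is computed as the reaction energy of the (methoxycarbonyl)methyl member, -52.8 kcal/mol as that of the ethyl member: the (methoxycarbonyl)methyl member is lower in reaction energy by 4.5 kcal/mol.

The (methoxycarbonyl)methyl member has a reaction energy of -50.5 kcal/mol in a conductor-like polarizable continuum model of acetonitrile, the ethyl member one of -47.4 kcal/mol: the (methoxycarbonyl)methyl member is lower in reaction energy by 3.1 kcal/mol.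

On paper, the ethyl member's reaction forwards and the (methoxycarbonyl)methyl member's backwards add up to an exchange, whose energy is the ethyl member's reaction energy less the (methoxycarbonyl)methyl member's.

The shifts from the gas phase to the conductor-like model of acetonitrile are +6.8 kcal/mol (the (methoxycarbonyl)methyl member) and +5.4 kcal/mol (the ethyl member); the difference between the two changes by 1.4 kcal/mol, from +4.5 kcal/mol to +3.1 kcal/mol.

For 482 counted pairs from 461 reactions of the class, 0.4 kcal/mol is the median size of a difference's change, 5.3 kcal/mol that of a reaction energy's shift; in eight pairs out of ten the change is 0.9 kcal/mol or less; of 315 pairs with a lower member in the gas phase, that member is still the lower in the conductor-like model of acetonitrile in 285, the other one in none, and the call is too close in 30; this pair was itself counted for the class.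

If a further pair from the class is to be judged, the difference in the gas phase is kept as the estimate in the conductor-like model of acetonitrile, with 0.9 kcal/mol either way covering eight cases out of ten; the ranking is kept in 285 of 315 ranked pairs; a difference changes by 0.4 kcal/mol in the median, a reaction energy on its own shifts by 5.3 kcal/mol: at least twice as much; agreement between the two settings is counted; the accuracy of the continuum model is a separate matter.

Held against that rule, this pair's difference changes by 1.4 kcal/mol, outside the rule's 0.9 kcal/mol; the (methoxycarbonyl)methyl member stays the lower member, in the gas phase and in the conductor-like model of acetonitrile.

How often such an estimate holds was counted on some computed cases of the class; for further cases it may hold less often.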